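Look at the structures first: `n12cnc(c1n[n:9]n(c2=O)Cc1cccc(OC)c1)C(=O)N.c1c([CH2:4][Br:3])ccc(c1)F>>Fc1ccc(cc1)[CH2:4][n+:9]1nc2c(ncn2c(=O)n1Cc1cc(OC)ccc1)C(N)=O.[Br-:3]`. What sits on the reacting atoms? In the substrate, N9 is a ring nitrogen with a ring nitrogen on either side, and the neighbour on one side carries the methoxybenzyl group and a ring carbonyl. In the fluorobenzyl bromide, C4 is a methylene carbon that carries Br3 and the fluorophenyl ring. Now compare the two sides: N9-C4 forms, C4-Br3 breaks, N9 bears a formal positive charge in the product, and bromide stands as an anion. The step is a substitution of halide by a pyridine-type ring nitrogen. So how high is the barrier? You will meet several numbers for this one saddle point, so ask two things of each: which kind of energy is it, and from which zero is it counted?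

For the numbers, barriers start from the separate molecules, as gas-phase electronic energy, unless noted. Behind both energies and geometries stands a neural network potential named OrbMol v2. For this step the calculation finds a barrier that comes to 36.2 kcal/mol in electronic energy above the separated molecules. A single initial conformer lies behind the barrier.

Now leave the bare electronic energy and go to free energy. The low modes need a word: the treatment after Grimme places the entropy of each vibration between that of a harmonic oscillator and that of a free rotor, the softer the vibration the closer to the rotor, while zero-point energy and enthalpy stay harmonic. What does this change of energy do here? Free energy (1 atm, 298 K, low modes after Grimme) in place of electronic energy lifts the barrier measured from the separated molecules by 15.1 kcal/mol. You then have a barrier that comes to 51.3 kcal/mol in free energy above the separate molecules.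

Now the zero. Where does the count begin? With two partners you can take the isolated molecules, or the two partners as one bound unit. Take that second zero and you have a barrier that comes to 52.0 kcal/mol in electronic energy above the partners' complex. The electronic barrier is 15.8 kcal/mol higher from the complex of the two partners than from the separated molecules. For the same saddle point the calculation also has a barrier that comes to 51.7 kcal/mol in free energy above the partners' complex. The potential imitates ωB97M-V/def2-TZVPD.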